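`Cl[C:3](=[CH2:7])[CH:6]=[O:1].CCO[CH:4]=[CH2:8]>>CCO[C@H:4]1[O:1][CH:6]=[C:3](Cl)[CH2:7][CH2:8]1`

`Br[C:3](=[CH2:7])[CH:6]=[O:1].CCO[CH:4]=[CH2:8]>>CCO[C@@H:4]1[O:1][CH:6]=[C:3](Br)[CH2:7][CH2:8]1`

The two reactions shown share their class: either one, taken from left to right as drawn, is a hetero-Diels-Alder reaction of a heterodiene with an alkene.

In both the chloro member and the bromo member, the same alkene stands on the left-hand side: ethyl vinyl ether, with the ethoxy group on C4 and a methylene end at C8. Beside it stands an unsaturated aldehyde, its carbonyl carbon C6 double-bonded to O1 and single-bonded to C3, and C3 double-bonded to the methylene end C7. On the right-hand side of each reaction stands one molecule, a six-membered ring made up of O1, C6, C3, C7, C8 and C4. Two bonds form, C7-C8 and O1-C4, and these close the ring. C3-C6 rises to a double bond. C7-C3, C6-O1 and C8-C4 each drops to a single bond, so three double bonds are gone and one new one stands between C3 and C6. The one group changed is the halogen: chlorine in the chloro member, bromine in the bromo member. On both sides it sits on C3, itself an atom whose bonds change. Seen from C3, the new bond C7-C8 has its end at the neighbouring atom C7, and the new bond O1-C4 has its end two atoms off, at O1.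

A reaction energy is, for both members, the difference between the separate, relaxed molecules of the two sides, left-hand side subtracted from right-hand side; the four numbers rest on the structures optimised at B3LYP-D3(BJ)/def2-SVP; which member has the lower, that is the more negative, reaction energy is said only for differences above 1.0 kcal/mol; gas phase and electronic energy are common to the four reaction energies.

Taken at M06-2X/def2-TZVP, the reaction energy is -37.2 kcal/mol in the chloro member's case and -35.8 kcal/mol in the bromo member's; the chloro member's reaction energy is the lower of the two, by 1.4 kcal/mol.

The reaction energies at ωB97M-V/def2-TZVP are -36.5 kcal/mol (the chloro member) and -35.4 kcal/mol (the bromo member): the chloro member is lower in reaction energy by 1.1 kcal/mol.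

On paper, the bromo member's reaction forwards and the chloro member's backwards add up to an exchange, whose energy is the bromo member's reaction energy less the chloro member's.

As the level changes, the chloro member's reaction energy shifts by +0.7 kcal/mol, the bromo member's by +0.4 kcal/mol; the difference reads +1.4 kcal/mol at M06-2X/def2-TZVP and +1.1 kcal/mol at ωB97M-V/def2-TZVP and so changes by 0.3 kcal/mol.

For 112 counted pairs from 141 reactions of the class, 0.3 kcal/mol is the median size of a difference's change, 0.5 kcal/mol that of a reaction energy's shift; in eight pairs out of ten the change is 0.5 kcal/mol or less; 85 pairs can be ranked at M06-2X/def2-TZVP, and at ωB97M-V/def2-TZVP the ranking is unchanged in 80, reversed in none and lost, as too close, in 5; this pair is one of the pairs counted for the class.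

Given a further pair from this class, the difference at ωB97M-V/def2-TZVP can be put equal to the one at M06-2X/def2-TZVP, a rule that is off by 0.5 kcal/mol or less eight times out of ten; in 80 of the 85 ranked pairs the lower member stays the same; single reaction energies are shifted more, but less than twice as much: 0.5 kcal/mol against 0.3 kcal/mol in the median; what is measured is the change of level, not the error of either level.

In this pair the difference changes by 0.3 kcal/mol, within the rule's 0.5 kcal/mol; the chloro member stays the lower member, at M06-2X/def2-TZVP and at ωB97M-V/def2-TZVP.

How often such an estimate holds was counted on some computed cases of the class; for further cases it may hold less often.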